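In `CC[C:9](=[CH2:4])[CH:3]=[O:8].C1C[CH:2]=[CH:5]O1>>CC[C:9]1=[CH:3][O:8][C@@H:2]2CCO[C@@H:5]2[CH2:4]1`, an ethyl group sits on C9, and the same carbon carries the methylene end C4 and the aldehyde carbon C3, with O8 as the aldehyde oxygen. The step drawn here, read from left to right, is a hetero-Diels-Alder reaction of a heterodiene with an alkene. The heterodiene is `[CH2:4]=[C:9]([CH:3]=[O:8])CC`, an open-chain aldehyde. Its four reacting atoms run O8, C3, C9, C4, with a double bond between O8 and C3, a single bond between C3 and C9, and a double bond between C9 and C4. C4 carries two hydrogens and C3 carries one. The alkene is `[CH:2]1=[CH:5]OCC1`, a five-membered ring with one oxygen. Its double bond joins C2 and C5, and each of these carbons carries one hydrogen. C5 is bonded directly to the ring oxygen, and C2 is bonded to a ring methylene. A second methylene closes the ring onto the oxygen. Two bonds form between the molecules: C4-C5 and O8-C2. The methylene end of the heterodiene bonds to the alkene carbon that bears the ring oxygen, and the aldehyde oxygen bonds to the alkene carbon that bears the ring methylene. In the heterodiene, C9-C3 rises to a double bond. C4-C9 drops to a single bond. C3-O8 drops to a single bond. In the alkene, C5-C2 drops to a single bond. The product `CC[C:9]1=[CH:3][O:8][C@@H:2]2CCO[C@@H:5]2[CH2:4]1` has a new six-membered ring of O8 and five carbons, sharing C2 and C5 with the old five-membered ring. The ethyl group is on C9, which is now doubly bonded to C3, and C2 and C5 each bear one hydrogen and one oxygen. Both barriers are electronic energies in the gas phase, counted from the separated molecules, on geometries from B3LYP-D3(BJ)/def2-SVP. +0.1 kcal/mol: by so much this step's barrier moves from M06-2X/def2-TZVP, 28.8 kcal/mol, to ωB97M-V/def2-TZVP, 28.9 kcal/mol. Its class, 153 steps computed alike, has a median of +0.4 kcal/mol for that change, with eight of ten from 0.0 kcal/mol to +0.8 kcal/mol: this step lies inside that span. The class's median move, +0.4 kcal/mol, is small: what counts on a next step of this class computed alike is the allowance: the barrier at M06-2X/def2-TZVP with the median added came within 0.4 kcal/mol of the barrier at ωB97M-V/def2-TZVP in eight of ten or more of these steps. This step's own sum, 29.2 kcal/mol, misses its barrier at ωB97M-V/def2-TZVP by 0.3 kcal/mol: within the allowance.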